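`C=C/[C:1](OC(C)(C)C)=[CH:9]\[CH:8]=[CH:6]/[CH3:7]`

C1 carries a tert-butoxy group and a vinyl group, and C7, at the far end of the chain, starts as a plain methyl group, as drawn in `C=C/[C:1](OC(C)(C)C)=[CH:9]\[CH:8]=[CH:6]/[CH3:7]>>C=C[C@H:1](OC(C)(C)C)/[CH:9]=[CH:8]\[CH:6]=[CH2:7]`. The oxygen stays on C1 on both sides of the arrow, and the tert-butyl group and the vinyl group are drawn unchanged. C7, C6, C8, C9 and C1 are five carbons in a row. H7 sits on C7 on the left and on C1 on the right, so the H7-C7 bond breaks and the H7-C1 bond forms. The double bonds in the row shift with it: C9-C1 drops to a single bond, C8-C9 rises to a double bond, C6-C8 drops to a single bond and C7-C6 rises to a double bond. Counting the vinyl group, I find three double bonds on each side. C1 ends up with four different groups on it: the former H7, the oxygen, the vinyl group and the four-carbon chain.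

As drawn, from left to right, this step is a [1,5]-sigmatropic hydrogen shift.

A barrier is of use to me once I know which number I am holding, and one saddle point can be quoted as several numbers, all correct. How high is the climb for this hydrogen? How far does the figure move when the energy is worked out again on the same structures with other methods? And where does the step land?

Energies are given in electronic energy at ωB97M-V/def2-TZVP//B3LYP-D3(BJ)/def2-SVP in the gas phase and a barrier is counted from the reactant at its lowest located minimum, unless something else is named. For H7 moving from C7 to C1, the calculation gives a 42.5 kcal/mol barrier at ωB97M-V/def2-TZVP//B3LYP-D3(BJ)/def2-SVP in the gas phase, in electronic energy, above the reactant at its lowest located minimum.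

I want the other methods beside that figure. Level after level on the same structures (the saddle point and the minima on both sides, from B3LYP-D3(BJ)/def2-SVP), the barrier in electronic energy above the reactant at its lowest located minimum in the gas phase reads 41.3 kcal/mol at B3LYP-D3(BJ)/def2-SVP, 42.0 kcal/mol at B3LYP-D3(BJ)/def2-TZVP, 42.5 kcal/mol at M06-2X/6-311+G(d,p), 42.9 kcal/mol at ωB97X-D/def2-TZVP and 42.5 kcal/mol at ωB97M-V/def2-TZVP.

Each of these can also be held against the method that produced the geometries. In the first comparison, in electronic energy in the gas phase, the change from B3LYP-D3(BJ)/def2-SVP to B3LYP-D3(BJ)/def2-TZVP//B3LYP-D3(BJ)/def2-SVP moves the barrier, counted from the reactant at its lowest located minimum, by 0.7 kcal/mol: the two values count as about the same. In the second comparison, in electronic energy in the gas phase, the change from B3LYP-D3(BJ)/def2-SVP to M06-2X/6-311+G(d,p)//B3LYP-D3(BJ)/def2-SVP raises the barrier, counted from the reactant at its lowest located minimum, by 1.2 kcal/mol. In the third comparison, in electronic energy in the gas phase, the change from B3LYP-D3(BJ)/def2-SVP to ωB97X-D/def2-TZVP//B3LYP-D3(BJ)/def2-SVP raises the barrier, counted from the reactant at its lowest located minimum, by 1.6 kcal/mol.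

That leaves the far end of the path, the product with its new hydrogen on C1. The calculation arrives at a 6.0 kcal/mol reaction energy at B3LYP-D3(BJ)/def2-SVP in the gas phase, in electronic energy, between the minima at the two ends of the path. The step closes with a 2.3 kcal/mol reaction energy at ωB97M-V/def2-TZVP//B3LYP-D3(BJ)/def2-SVP in the gas phase, in electronic energy, between the minima at the two ends of the path.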